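`c1ccc([CH:5]=[N+:4]=[N-:6])cc1.FC(F)(F)[C:9]#[CH:3]>>FC(F)(F)[C:9]1=[CH:3][N:6]=[N:4][C@@H:5]1c1ccccc1`

`COC(=O)[CH:5]=[N+:4]=[N-:6].FC(F)(F)[C:9]#[CH:3]>>COC(=O)[C@@H:5]1[N:4]=[N:6][CH:3]=[C:9]1C(F)(F)F`

As drawn, from left to right, either reaction is a 1,3-dipolar cycloaddition of a diazo compound to an alkyne.

The alkyne stays the same in both reactions: a hydrogen on C3, a trifluoromethyl group on C9, and a triple bond C9-C3 between them. The diazo unit stays the same too, a chain of C5, N4 and N6 with a formal plus charge on N4 and a formal minus charge on N6, and C5 carries one hydrogen. The bond changes are shared as well. Two new bonds form, C5-C9 and N6-C3, so the carbon end and the terminal nitrogen of the diazo unit both close onto the alkyne. No bond breaks outright as drawn. C5-N4 drops to a single bond, and C9-C3 drops to a double bond. One group differs, and it sits on C5, an atom that takes on a new bond. In the phenyl member C5 holds a benzene ring through one of its carbons. In the methoxycarbonyl member C5 holds a carbonyl carbon, and that carbon bears a double-bonded oxygen and a methoxy group. Each product is a neutral five-membered ring of C5, N4, N6, C3 and C9, with a double bond N4-N6 and a double bond C3-C9. C5 is the one ring atom with four single bonds, and it holds its hydrogen and the varied group. The trifluoromethyl group stays on C9, beside C5 in the ring, and the hydrogen stays on C3, beside N6.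

No lower barrier is named where the two lie within 1.0 kcal/mol; no structure is optimised anew for either level: the geometries are those of B3LYP-D3(BJ)/def2-SVP; the zero of both barriers is the separated molecules; the kind of energy and the medium stay the same throughout: electronic energy, in the gas phase.

The phenyl member comes to a barrier of 6.4 kcal/mol at B3LYP-D3(BJ)/def2-SVP, the methoxycarbonyl member to one of 10.1 kcal/mol; between the two lies a gap of 3.7 kcal/mol, the phenyl member being the lower.

At ωB97M-V/def2-TZVP the calculation gives 10.2 kcal/mol for the phenyl member and 15.1 kcal/mol for the methoxycarbonyl member: the two lie 4.9 kcal/mol apart, and the phenyl member has the lower barrier.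

The phenyl member's barrier moves by +3.8 kcal/mol from B3LYP-D3(BJ)/def2-SVP to ωB97M-V/def2-TZVP, the methoxycarbonyl member's by +5.0 kcal/mol: the gap (the methoxycarbonyl member's barrier less the phenyl member's) goes from +3.7 kcal/mol to +4.9 kcal/mol and so moves by 1.2 kcal/mol.

Among 560 counted pairs that 484 reactions of the class form, the median size of a barrier's move is 3.5 kcal/mol, that of a gap's move 0.4 kcal/mol; 1.0 kcal/mol or less is the move of eight gaps in ten; the order that is called at B3LYP-D3(BJ)/def2-SVP, in 403 pairs, stands at ωB97M-V/def2-TZVP in 370, is turned round in 6 and is too close to call in 27; this pair is one of those counted.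

Should a further pair of this class come up, the gap at B3LYP-D3(BJ)/def2-SVP carries over to ωB97M-V/def2-TZVP as it is, within 1.0 kcal/mol in eight cases of ten; the barriers themselves move at least twice as far: 3.5 kcal/mol in the median against 0.4 kcal/mol; the 1.0 kcal/mol comes from the spread of the gaps' moves and says nothing of the error of either level.

This pair's gap moves by 1.2 kcal/mol, beyond the allowance of 1.0 kcal/mol; the pair's order holds: the phenyl member has the lower barrier at B3LYP-D3(BJ)/def2-SVP and at ωB97M-V/def2-TZVP.

How often such an estimate holds was counted on some computed cases of the class; for further cases it may hold less often.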